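`CO/[CH:3]=[CH:9]/[CH2:6][B:2](F)F>>CO[C@@H:3]([CH:9]=[CH2:6])[B:2](F)F`

`C[Si](C)(C)/[CH:3]=[CH:9]/[CH2:6][B:2](F)F>>C[Si](C)(C)[C@H:3]([CH:9]=[CH2:6])[B:2](F)F`

One class holds both reactions shown: taken from left to right as drawn, either one is a 1,3-borotropic shift of an allylboron compound.

The single change between the two structures is the group on C3: a methoxy group in the methoxy member, bonded to C3 through oxygen, and a trimethylsilyl group in the trimethylsilyl member, bonded to C3 through silicon. On the left-hand side of each reaction stands an open-chain allylboron compound: B2 carries two fluorines and is bonded to the methylene carbon C6, C6 is singly bonded to C9, and C9 is doubly bonded to C3. On the right-hand side stands an isomer of that compound, in which B2 is bonded to C3, and C9 and C6 form a terminal vinyl unit. C3 is there a stereocentre, bearing hydrogen, the varied group, B2 and C9. In both reactions a new B2-C3 bond forms and the B2-C6 bond breaks. C9-C3 drops to a single bond, and C6-C9 rises to a double bond. The varied group stands on an atom whose bonds change, on both sides: on the left-hand side on the alkene carbon with no bond to boron, on the right-hand side on the carbon that bears B2, next to C9.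

Two reaction energies within 1.0 kcal/mol of each other are too close to call; otherwise the more negative one is named as the lower; the four reaction energies are electronic energies, computed for the gas phase; reactants and products keep the structures optimised at B3LYP-D3(BJ)/def2-SVP, at whichever level their energy is computed; for both members the reaction energy is taken between the reactant and the product, each at its lowest located minimum, right-hand side less left-hand side.

At B3LYP/def2-SVP the methoxy member shows a reaction energy of 9.8 kcal/mol, the trimethylsilyl member one of -1.6 kcal/mol; the difference comes to 11.4 kcal/mol, and the lower value belongs to the trimethylsilyl member.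

At B3LYP-D3(BJ)/def2-SVP the reaction energy of the methoxy member is 9.1 kcal/mol and that of the trimethylsilyl member -4.5 kcal/mol; the trimethylsilyl member's reaction energy is the lower of the two, by 13.6 kcal/mol.

On paper, the trimethylsilyl member's reaction forwards and the methoxy member's backwards add up to an exchange, whose energy is the trimethylsilyl member's reaction energy less the methoxy member's.

Between B3LYP/def2-SVP and B3LYP-D3(BJ)/def2-SVP the shifts in reaction energy are -0.7 kcal/mol for the methoxy member, -2.9 kcal/mol for the trimethylsilyl member; the difference was -11.4 kcal/mol and becomes -13.6 kcal/mol: a change of 2.2 kcal/mol.

In this class, where 89 pairs of 90 reactions are counted, a reaction energy shifts by 2.2 kcal/mol in the median, a difference by 1.5 kcal/mol (sizes only); eight in ten differences change by 2.3 kcal/mol at most; 69 pairs can be ranked at B3LYP/def2-SVP, and at B3LYP-D3(BJ)/def2-SVP the ranking is unchanged in 67, reversed in none and lost, as too close, in 2; this pair was itself counted.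

If the pair is a new one of this class, carry the difference at B3LYP/def2-SVP over unchanged; eight times out of ten the difference at B3LYP-D3(BJ)/def2-SVP lies within 2.3 kcal/mol of that; in 67 of the 69 ranked pairs the lower member stays the same; single reaction energies are shifted more, but less than twice as much: 2.2 kcal/mol against 1.5 kcal/mol in the median; the counts compare one setting with the other and give no verdict on either level.

For this pair the rule is off by 2.2 kcal/mol, a miss within the 2.3 kcal/mol that covers eight pairs in ten; the trimethylsilyl member stays the lower member, at B3LYP/def2-SVP and at B3LYP-D3(BJ)/def2-SVP.

How often such an estimate holds was counted on some computed cases of the class; for further cases it may hold less often.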